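`C[SiH:9](C)[O:4]/[C:7](C(F)(F)F)=[CH:8]\[C:3](C1CC1)=[O:2]`

The bond O2-Si9 has to be made and the bond O4-Si9 has to be broken in `C[SiH:9](C)[O:4]/[C:7](C(F)(F)F)=[CH:8]\[C:3](C1CC1)=[O:2]>>C[SiH:9](C)[O:2]/[C:3](C1CC1)=[CH:8]\[C:7](C(F)(F)F)=[O:4]`. The step drawn here, read from left to right, is a 1,5-shift of a silyl group between the two oxygens of a silyl enol ether of a 1,3-dicarbonyl compound. In the reactant, Si9 is a silicon atom bearing two methyl groups and one hydrogen, and its fourth bond runs to O4. O4 is the enol oxygen: it is singly bonded to C7, and C7 also carries a trifluoromethyl group and is joined by a double bond to C8. C8 bears one hydrogen and links C7 to C3. C3 is the carbonyl carbon at the other end of the chain: it holds O2 by a double bond and carries a cyclopropyl group, a three-membered ring drawn intact on both sides of the arrow. The chain of reacting atoms runs O4, C7, C8, C3, O2, with Si9 bonded to one end of it on the left of the arrow and to the other end on the right. Beyond the two bonds at silicon, four bonds of this chain change their order. C3-C8 rises to a double bond and C7-O4 rises to a double bond, while O2-C3 drops to a single bond and C8-C7 drops to a single bond. The trifluoromethyl group, the cyclopropyl group, the two methyl groups and the hydrogen on Si9 stay on the atoms that carry them in the reactant. In the product, O2 bears the silyl group and C3 is the enol carbon carrying the cyclopropyl group, while C7, with its trifluoromethyl group, is now the carbonyl carbon. On geometries from B3LYP-D3(BJ)/def2-SVP throughout: electronic energies in the gas phase, with barriers from the reactant at its lowest located minimum. The barrier of this step: 10.9 kcal/mol at M06-2X/def2-TZVP; 8.9 kcal/mol at ωB97M-V/def2-TZVP; the move, -2.0 kcal/mol. Of its class 96 steps are computed alike: for them that move has a median of -1.3 kcal/mol, and eight of ten lie between -1.8 kcal/mol and -0.6 kcal/mol: this step lies under the lower end of that span. For a next step of this class computed alike: add the class's median to the barrier at M06-2X/def2-TZVP and allow for 0.7 kcal/mol: in eight of ten or more of these steps the sum lay that near the barrier at ωB97M-V/def2-TZVP. On this step itself 10.9 kcal/mol with the median added gives 9.6 kcal/mol, 0.7 kcal/mol from the 8.9 kcal/mol at ωB97M-V/def2-TZVP: within that allowance; the allowance is the longer of the span's two sides, so a step beyond the span's nearer end can still lie within the allowance; without the median added the miss is 2.0 kcal/mol; this step is itself among the 96 steps counted.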